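`C[Si](C)(C)[C:6](/[CH:9]=[CH:8]\[CH3:2])=[CH:3]\C`

C6 carries a trimethylsilyl group and is double-bonded to C3, which bears a methyl group. C6 is also joined by a single bond to C9, C9 is double-bonded to C8, and C8 holds the methyl carbon C2, the carbon that bears the hydrogen H2. The step is drawn as `C[Si](C)(C)[C:6](/[CH:9]=[CH:8]\[CH3:2])=[CH:3]\C>>C[Si](C)(C)/[C:6](=[CH:9]/[CH:8]=[CH2:2])[CH2:3]C`.

What kind of step is this? The step drawn here, read from left to right, is a [1,5]-sigmatropic hydrogen shift.

Which bonds change? The C2-H2 bond breaks and the new C3-H2 bond forms. In the drawn structures, C2-C8 rises to a double bond and C6-C9 rises to a double bond. C8-C9 drops to a single bond, and so does C3-C6.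

What could be foreseen from the structures alone? The forecaster reasoned that the hydrogen would move between two carbons with no heteroatom to help. It judged that the silyl group on C6 would stay outside the bond making and breaking. It expected the methyl group on C3 to raise the barrier slightly. For the overall energy, the forecaster expected the product to pay for a less substituted alkene. It expected relief of the contact between the methyl group on C3 and the silyl group on C6 to offset that cost. The forecaster concluded that the step would be close to balanced and slightly downhill.

How high is the climb? What follows is electronic energy at ωB97M-V/def2-TZVP on geometries from B3LYP-D3(BJ)/def2-SVP in the gas phase, with each barrier counted from the reactant at its lowest located minimum, wherever nothing else is named. The calculation finds a barrier that comes to 38.0 kcal/mol above the reactant at its lowest located minimum, in electronic energy at ωB97M-V/def2-TZVP//B3LYP-D3(BJ)/def2-SVP in the gas phase. The blind forecast of 36.0 kcal/mol for the barrier in electronic energy above the reactant at its lowest located minimum at ωB97M-V/def2-TZVP//B3LYP-D3(BJ)/def2-SVP in the gas phase was 2.0 kcal/mol too low, which counts as a hit.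

How does that figure read in other kinds of energy? The zero-point correction yields a barrier that comes to 35.6 kcal/mol above the reactant at its lowest located minimum, in electronic energy with zero-point energy at ωB97M-V/def2-TZVP//B3LYP-D3(BJ)/def2-SVP in the gas phase. Enthalpy brings a barrier that comes to 34.8 kcal/mol above the reactant at its lowest located minimum, in enthalpy at ωB97M-V/def2-TZVP//B3LYP-D3(BJ)/def2-SVP in the gas phase.

The free energy of activation is the free-energy gap between the transition state and the reactant, the quantity that enters the rate constant of the step. For this step the calculation arrives at a barrier that comes to 36.9 kcal/mol above the reactant at its lowest located minimum, in free energy (harmonic, 1 atm) at ωB97M-V/def2-TZVP//B3LYP-D3(BJ)/def2-SVP in the gas phase. Treating the low modes separately gives a barrier that comes to 36.6 kcal/mol above the reactant at its lowest located minimum, in free energy (low modes after Grimme, 1 atm) at ωB97M-V/def2-TZVP//B3LYP-D3(BJ)/def2-SVP in the gas phase. Changing the standard state gives a barrier that comes to 36.9 kcal/mol above the reactant at its lowest located minimum, in free energy (harmonic, 1 M) at ωB97M-V/def2-TZVP//B3LYP-D3(BJ)/def2-SVP in the gas phase. Applied to the low-mode treatment, the same change gives a barrier that comes to 36.6 kcal/mol above the reactant at its lowest located minimum, in free energy (low modes after Grimme, 1 M) at ωB97M-V/def2-TZVP//B3LYP-D3(BJ)/def2-SVP in the gas phase.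

Where does the step lead? The path closes with a reaction energy that comes to 2.7 kcal/mol between the minima at the two ends of the path, in electronic energy at ωB97M-V/def2-TZVP//B3LYP-D3(BJ)/def2-SVP in the gas phase. The geometry method reports a reaction energy that comes to 3.1 kcal/mol between the minima at the two ends of the path, in electronic energy at B3LYP-D3(BJ)/def2-SVP in the gas phase. The step as a whole shows a reaction energy that comes to -1.4 kcal/mol between the reactant and the product, each at its lowest located minimum, in electronic energy at ωB97M-V/def2-TZVP//B3LYP-D3(BJ)/def2-SVP in the gas phase. The blind forecast of -1.0 kcal/mol for the reaction energy in electronic energy between the reactant and the product, each at its lowest located minimum at ωB97M-V/def2-TZVP//B3LYP-D3(BJ)/def2-SVP in the gas phase was 0.4 kcal/mol too high, which counts as a hit.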